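We begin at the reactant end of the path, where the two partners stand on the board as drawn: `c1ccc([N+:5](=[CH2:8])[O-:4])cc1.CC(C)[C:1]#[CH:7]>>CC(C)[C:1]1=[CH:7][CH2:8][N:5](c2ccccc2)[O:4]1`. The step drawn here, read from left to right, is a 1,3-dipolar cycloaddition of a nitrone to an alkyne. Take the partner on the left of the plus sign. C8 is a methylene end, joined by a double bond to N5. N5 carries the phenyl ring and O4, with a formal positive charge on N5 and a formal negative charge on O4. In the second partner, C1 and C7 share a triple bond; C1 carries the isopropyl group and C7 a single hydrogen.

Now we read across to the right-hand side. Two bonds form: C8-C7 and O4-C1. C7 is joined to C8 and C1 to O4, so a ring of five atoms closes, made up of C1, C7, C8, N5 and O4. C8-N5 drops to a single bond, and C7-C1 stands as a double bond in the ring, with the isopropyl group still on C1 and the phenyl ring still on N5.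

The drawing leaves open where the transition state lies on the path, how high the barrier is, and how far the two forming bonds have come at that point. For the numbers that come, unless the sentence names something else, read every energy as electronic energy at B3LYP-D3(BJ)/def2-SVP in the gas phase and every barrier as measured from the complex of the two partners. For the bonds, by bond order is meant the Wiberg bond order in the IAO basis.

So we walk the path from the reactant end. Where does the transition state lie? 36% of the stretch of the path in which the bonds change lies before the transition state. At that point our eyes go to C8 and C7, and to O4 and C1, the atoms that the new bonds join, and once 36% of the stretch of the path in which the bonds change lies behind, the electronic energy at B3LYP-D3(BJ)/def2-SVP in the gas phase has come to 13.1 kcal/mol above the complex of the two partners; C8-C7 measures 2.17 Å (bond order 0.35), O4-C1 measures 2.27 Å (0.24).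

How high is the barrier? The calculation gives a barrier that comes to 13.1 kcal/mol above the complex of the two partners, in electronic energy at B3LYP-D3(BJ)/def2-SVP in the gas phase. Beside it stands a barrier that comes to 16.8 kcal/mol above the complex of the two partners, in electronic energy at ωB97M-V/def2-TZVP//B3LYP-D3(BJ)/def2-SVP in the gas phase.

How far have the two forming bonds come at the transition state? The two forming bonds have made 28% of their change in bond order at the transition state, on average: by that measure (under 40% early, over 60% late) it is early; where it lies on the way, in per cent of the stretch, is another measure. The path has a single stage.

We turn again to C8-C7 and O4-C1, and once 97% of the stretch of the path in which the bonds change lies behind, the electronic energy at B3LYP-D3(BJ)/def2-SVP in the gas phase has come to 35.9 kcal/mol below the complex of the two partners; C8-C7 measures 1.53 Å (bond order 0.99), O4-C1 measures 1.49 Å (0.94). The path goes on beyond the point at 97% of that stretch: the energy there is still 12.4 kcal/mol above the minimum at the product end of the path. The step as drawn carries a -48.3 kcal/mol reaction energy between the minima at the two ends of the path, in electronic energy at B3LYP-D3(BJ)/def2-SVP in the gas phase.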